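`c1csc([C:8]#[N+:7][O-:5])c1.C[C:6](C=O)=[CH2:4]`

The ring of atoms in which the bonds change has five members, C8, N7, O5, C6 and C4, and the drawn reaction shows them all: `c1csc([C:8]#[N+:7][O-:5])c1.C[C:6](C=O)=[CH2:4]>>C[C@:6]1(C=O)[O:5][N:7]=[C:8](c2cccs2)[CH2:4]1`. The step drawn here, read from left to right, is a 1,3-dipolar cycloaddition of a nitrile oxide to an alkene. C8 carries the thiophene ring and belongs to the nitrile oxide, along with N7 and O5. C6 carries a methyl group and an aldehyde group, and C4 is the methylene end of its double bond. Two bonds form, C8-C4 and O5-C6. C4-C6 drops to a single bond, and C8-N7 drops to a double bond. The transition state is s-cis: the oxygen of the carbonyl group on C6 stands on the same side of its bond to C6 as the double bond C4-C6.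

How high is the climb to that saddle point, and what does the figure depend on? For this calculation, the level is ωB97M-V/def2-TZVP//B3LYP-D3(BJ)/def2-SVP in the gas phase, the energies are given in electronic energy and a barrier is counted from the separated molecules, unless something else is named. The bare electronic energy comes first, and the calculation gives a 12.3 kcal/mol barrier in electronic energy above the separated molecules at ωB97M-V/def2-TZVP//B3LYP-D3(BJ)/def2-SVP in the gas phase. Zero-point energy comes next, with a 12.8 kcal/mol barrier in electronic energy with zero-point energy above the separated molecules at ωB97M-V/def2-TZVP//B3LYP-D3(BJ)/def2-SVP in the gas phase. Enthalpy brings a 12.6 kcal/mol barrier in enthalpy above the separated molecules at ωB97M-V/def2-TZVP//B3LYP-D3(BJ)/def2-SVP in the gas phase. The standard state of a dissolved species is the fixed reference concentration at which it is counted. The free energy of the saddle point brings a 24.7 kcal/mol barrier in free energy (harmonic, 1 atm) above the separated molecules at ωB97M-V/def2-TZVP//B3LYP-D3(BJ)/def2-SVP in the gas phase, and the other standard state brings a 22.8 kcal/mol barrier in free energy (harmonic, 1 M) above the separated molecules at ωB97M-V/def2-TZVP//B3LYP-D3(BJ)/def2-SVP in the gas phase. A separate treatment of the low modes gives a 25.9 kcal/mol barrier in free energy (low modes after Grimme, 1 atm) above the separated molecules at ωB97M-V/def2-TZVP//B3LYP-D3(BJ)/def2-SVP in the gas phase, and at the other standard state it gives a 24.0 kcal/mol barrier in free energy (low modes after Grimme, 1 M) above the separated molecules at ωB97M-V/def2-TZVP//B3LYP-D3(BJ)/def2-SVP in the gas phase.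

From where is all this counted? Every figure up to here starts at the separated molecules. The two partners also form a complex at the reactant end of the path, and that minimum is a starting point of its own. From that complex the saddle point stands at a 16.6 kcal/mol barrier in electronic energy above the complex of the two partners at ωB97M-V/def2-TZVP//B3LYP-D3(BJ)/def2-SVP in the gas phase. With the low modes treated separately, the climb from there is a 17.3 kcal/mol barrier in free energy (low modes after Grimme, 1 atm) above the complex of the two partners at ωB97M-V/def2-TZVP//B3LYP-D3(BJ)/def2-SVP in the gas phase. How far apart do the two zeros lie? Counted from the complex of the two partners the barrier in electronic energy at B3LYP-D3(BJ)/def2-SVP in the gas phase is 6.5 kcal/mol higher than counted from the separated molecules. The depth of the complex is no sharp number here: in a double-zeta basis close partners borrow each other's basis functions, and that lowers both the complex and the transition state by a few kcal/mol against the separated molecules.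

The step closes the ring to `C[C@@]1(C=O)CC(c2cccs2)=NO1`. The step has a reaction energy of -44.7 kcal/mol in electronic energy between the minima at the two ends of the path at ωB97M-V/def2-TZVP//B3LYP-D3(BJ)/def2-SVP in the gas phase. The calculation also shows a reaction energy of -34.0 kcal/mol in electronic energy between the minima at the two ends of the path at B3LYP-D3(BJ)/def2-SVP in the gas phase.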